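How much of a barrier separates an aryl radical from ring closure onto its own allyl group? The reaction, with its reacting atoms labelled, is `Oc1c(cc(Br)c(OC[CH:7]=[CH2:2])[c:4]1)-c1n[nH]cc1N1CCN(CC1)Cc1ccc(S(C)(=O)=O)cc1>>c1cc(ccc1CN1CCN(CC1)c1c(n[nH]c1)-c1c(O)[c:4]2[C@@H:7]([CH2:2])COc2c(c1)Br)S(=O)(C)=O`. What happens here is an attack of an aryl radical on an allyl group that closes a five-membered ring.

In the reactant the unpaired electron sits on C4, a ring carbon flanked by the carbon that bears the hydroxyl group and the carbon that bears the allyl group's oxygen. The aryl ring also carries a bromine atom, on the carbon next to the one holding that oxygen, and a pyrazole ring, on the carbon next to the hydroxyl carbon. In the allyl group, C7 is the inner alkene carbon and C2 the methylene end. The structures demand one new bond: C7-C4 forms. C2-C7 falls to a single bond, and C2 becomes a methylene radical outside the new ring.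

What remains open? How long is the alkene bond to begin with, and how far apart do the two carbons stand at the saddle point? The alkene bond shows C2-C7 at 1.32 Å at the reactant end. The calculation returns a C7-C4 length of 2.35 Å at the transition state, beside C2-C7 at 1.34 Å at the saddle. The closed ring has a C7-C4 length of 1.52 Å at the end of the path, with a C2-C7 separation of 1.48 Å at the end of the path.

How high, then, is the barrier, and where does the step finish? A neural network potential named OrbMol v2 provided energies and coordinates. The scale is gas-phase free energy (low modes after Grimme, at 298 K and 1 atm), from the reactant-side minimum. For this closure the calculation yields a barrier that comes to 2.1 kcal/mol. This step carries a -35.5 kcal/mol reaction energy between the minima at either end. One starting conformer underlies the barrier. The potential was fitted to ωB97M-V/def2-TZVPD.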